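What do the drawn structures say before any energy is asked for? The diene `[CH2:4]=[CH:6][C:5](=[CH2:2])C` carries a methyl group on C5, next to its end C2, while its other end C4 hangs on the unsubstituted C6. The alkene `[CH2:3]=[CH:8]C(=O)C(F)(F)F` carries a trifluoromethyl ketone on C8, and C3 is a plain methylene end. In the product `C[C:5]1=[CH:6][CH2:4][CH2:3][C@H:8](C(=O)C(F)(F)F)[CH2:2]1` a ring of six carbons has closed. C4-C3 forms and C2-C8 forms. C4-C6 drops to a single bond, C5-C2 drops to a single bond, C3-C8 drops to a single bond, and C6-C5 rises to a double bond. The path taken up is the exo one, with the reacting atoms in a ring of six atoms at the saddle point.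

What would one say of the energies from the drawings alone? The forecaster reasoned that the ketone group lowers the empty orbital of the alkene and brings it close to the filled orbital of the diene. It expected a barrier below that of a plain diene with a plain alkene. For the reaction energy the forecaster reasoned that two pi bonds are traded for two sigma bonds in an unstressed ring, and it expected a strong release of energy.

Before a number can mean anything its convention has to be known: unless something else is named, an energy here is an electronic energy at ωB97M-V/def2-TZVP on geometries from B3LYP-D3(BJ)/def2-SVP in the gas phase, and a barrier is counted from the separated molecules. With that fixed, the saddle point stands at a barrier of 15.2 kcal/mol in electronic energy above the separated molecules at ωB97M-V/def2-TZVP//B3LYP-D3(BJ)/def2-SVP in the gas phase. The blind forecast of 13.5 kcal/mol for the barrier in electronic energy above the separated molecules at ωB97M-V/def2-TZVP//B3LYP-D3(BJ)/def2-SVP in the gas phase came out 1.7 kcal/mol too low, which counts as a hit. On the other side of the step the product gives a reaction energy in electronic energy between the separate, relaxed molecules of the two sides at ωB97M-V/def2-TZVP//B3LYP-D3(BJ)/def2-SVP in the gas phase that comes to -47.2 kcal/mol. As to the energy released, the blind forecast of -38.0 kcal/mol for the reaction energy in electronic energy between the separate, relaxed molecules of the two sides at ωB97M-V/def2-TZVP//B3LYP-D3(BJ)/def2-SVP in the gas phase came out 9.2 kcal/mol too high.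

From where else can the climb be counted? The two partners form a complex on their way, and from it the same saddle point means a barrier of 17.7 kcal/mol in electronic energy above the complex of the two partners at ωB97M-V/def2-TZVP//B3LYP-D3(BJ)/def2-SVP in the gas phase. How far apart do the two zeros lie at the geometry's own level? There, counted from the complex of the two partners the barrier in electronic energy at B3LYP-D3(BJ)/def2-SVP in the gas phase is 4.7 kcal/mol higher than counted from the separated molecules. Keep basis-set superposition in mind: with a double-zeta basis, partners that sit close use each other's basis functions, so the complex and the saddle point both come out a few kcal/mol too low relative to the separated molecules.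

What do other levels make of the same geometries? Keeping the structures of the saddle point and of the minima on both sides as B3LYP-D3(BJ)/def2-SVP gave them, the barrier in electronic energy above the separated molecules in the gas phase is 7.5 kcal/mol at B3LYP-D3(BJ)/def2-SVP, 11.1 kcal/mol at B3LYP-D3(BJ)/def2-TZVP, 8.2 kcal/mol at PBE0-D3(BJ)/def2-TZVP, 13.5 kcal/mol at ωB97X-D/6-311+G(d,p) and 15.2 kcal/mol at ωB97M-V/def2-TZVP. Each can be held against the level of the geometry. With the triple-zeta basis alone changed, set against B3LYP-D3(BJ)/def2-SVP, B3LYP-D3(BJ)/def2-TZVP//B3LYP-D3(BJ)/def2-SVP raises the barrier, counted from the separated molecules, by 3.6 kcal/mol, both in electronic energy in the gas phase. For the second functional, set against B3LYP-D3(BJ)/def2-SVP, PBE0-D3(BJ)/def2-TZVP//B3LYP-D3(BJ)/def2-SVP moves the barrier, counted from the separated molecules, by 0.7 kcal/mol, which counts as about the same, both in electronic energy in the gas phase. For the remaining one, set against B3LYP-D3(BJ)/def2-SVP, ωB97X-D/6-311+G(d,p)//B3LYP-D3(BJ)/def2-SVP raises the barrier, counted from the separated molecules, by 6.1 kcal/mol, both in electronic energy in the gas phase.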